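`CC[N+:5](=[CH2:1])[O-:3].C[C:6]#[C:7]c1ccccn1`

Five atoms, C1, N5, O3, C7 and C6, make up the ring in which the bonds change at the saddle point of this step: `CC[N+:5](=[CH2:1])[O-:3].C[C:6]#[C:7]c1ccccn1>>CC[N:5]1[CH2:1][C:6](C)=[C:7](c2ccccn2)[O:3]1`.

The step drawn here, read from left to right, is a 1,3-dipolar cycloaddition of a nitrone to an alkyne.

What can be trusted from the drawing alone? On the left, C1 is the methylene end of the double bond to N5. N5 carries the ethyl group and a positive charge, and O3 on N5 carries the negative charge. In the partner, C6 bears the methyl group, C7 bears the pyridine ring, and C6-C7 is drawn triple. Two bonds form, C1-C6 and O3-C7, and a ring closes. C1-N5 drops to a single bond, and C6-C7 is drawn double on the right.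

Nothing in that drawing tells how high the barrier stands, and any number brings a further question: whose number is it? The saddle point and the minima on both sides were optimised at B3LYP-D3(BJ)/def2-SVP, and each other level is a single point on those geometries. How high is the barrier, then, and how far does the figure shift when the level of the single point changes? The level is B3LYP-D3(BJ)/def2-SVP in the gas phase, the energies are given in electronic energy and a barrier is counted from the separated molecules, unless something else is named.

The shifts come before the barriers. Take the same basis set first: in electronic energy in the gas phase, the change from B3LYP-D3(BJ)/def2-SVP to B3LYP/def2-SVP//B3LYP-D3(BJ)/def2-SVP raises the barrier, counted from the separated molecules, by 8.7 kcal/mol. A change of basis set alone comes next: in electronic energy in the gas phase, the change from B3LYP-D3(BJ)/def2-SVP to B3LYP-D3(BJ)/6-31G(d)//B3LYP-D3(BJ)/def2-SVP moves the barrier, counted from the separated molecules, by 0.3 kcal/mol: the two values count as about the same. Then comes a level with another functional and another basis set: in electronic energy in the gas phase, the change from B3LYP-D3(BJ)/def2-SVP to PBE0-D3(BJ)/def2-TZVP//B3LYP-D3(BJ)/def2-SVP raises the barrier, counted from the separated molecules, by 3.5 kcal/mol. Another functional on the basis set of the geometry is the next case to check: in electronic energy in the gas phase, the change from B3LYP-D3(BJ)/def2-SVP to ωB97X-D/def2-SVP//B3LYP-D3(BJ)/def2-SVP raises the barrier, counted from the separated molecules, by 3.0 kcal/mol. The last case is its counterpart with another basis set: in electronic energy in the gas phase, the change from B3LYP-D3(BJ)/def2-SVP to ωB97X-D/def2-TZVP//B3LYP-D3(BJ)/def2-SVP raises the barrier, counted from the separated molecules, by 8.0 kcal/mol.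

What, then, are the barriers themselves, starting from the geometry's own level? Level after level on the same structures (the saddle point and the minima on both sides, from B3LYP-D3(BJ)/def2-SVP), the barrier in electronic energy above the separated molecules in the gas phase reads 7.5 kcal/mol at B3LYP-D3(BJ)/def2-SVP, 16.2 kcal/mol at B3LYP/def2-SVP, 7.2 kcal/mol at B3LYP-D3(BJ)/6-31G(d), 11.0 kcal/mol at PBE0-D3(BJ)/def2-TZVP, 10.5 kcal/mol at ωB97X-D/def2-SVP and 15.5 kcal/mol at ωB97X-D/def2-TZVP.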